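`[CH:4]#[N+:3][CH2-:5].COC(=O)C[C:7]#[CH:9]>>COC(=O)C[C:7]1=[CH:9][CH2:5][N:3]=[CH:4]1`

`CC[C:4]#[N+:3][CH2-:5].COC(=O)C[C:7]#[CH:9]>>CC[C:4]1=[N:3][CH2:5][CH:9]=[C:7]1CC(=O)OC`

Read from left to right, both reactions drawn here are of one class: each is a 1,3-dipolar cycloaddition of a nitrile ylide to an alkyne.

The single change between the two structures is the group on C4: the hydrogen member has a hydrogen atom there, and the ethyl member has an ethyl group. In each ylide, C4 is triply bonded to N3, which bears the positive formal charge, and N3 is joined to C5, a methylene carbon with the negative formal charge. The second molecule is the same in the two reactions: an alkyne with a terminal carbon C9 and an internal carbon C7, where C7 carries a methylene group that links it to a methyl ester. Two bonds form in each reaction, C4-C7 and C5-C9. As drawn, no bond breaks. C7-C9, drawn triple in the alkyne, is drawn double in the product, and the carbon-nitrogen triple bond of the ylide is drawn double as well. The changed group therefore sits directly on a reacting atom, one end of the new bond C4-C7. Each product is a neutral five-membered ring of four carbons and one nitrogen. Its C4 bears the hydrogen atom or the ethyl group, and the ester side chain stands on the neighbouring ring carbon C7.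

Gaps of 1.0 kcal/mol or less are left uncalled; the barriers are given at B3LYP-D3(BJ)/def2-SVP, in the gas phase, all of them; both kinds of energy are computed on one set of geometries, optimised at B3LYP-D3(BJ)/def2-SVP, with the harmonic frequencies from there; both members' barriers are counted from the separated molecules; 298.15 K and 1 atm, ideal gas, are the conditions of the free energies; from two separated molecules a barrier in free energy also counts the free motion that is lost when the two move as one at the saddle point, which the electronic energy leaves out.

For the hydrogen member the barrier in electronic energy is 5.2 kcal/mol, for the ethyl member it is 2.5 kcal/mol: the two lie 2.7 kcal/mol apart, and the ethyl member has the lower barrier.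

The barriers in free energy are 18.0 kcal/mol for the hydrogen member and 15.8 kcal/mol for the ethyl member; the ethyl member's is the lower by 2.2 kcal/mol.

From electronic energy to free energy the hydrogen member's barrier moves by +12.8 kcal/mol and the ethyl member's by +13.3 kcal/mol; the gap between the two, counted as the ethyl member's barrier less the hydrogen member's, changes from -2.7 kcal/mol to -2.2 kcal/mol, by 0.5 kcal/mol.

For the 164 pairs counted in this class, which 191 reactions make up, the sizes of the moves have these medians: 12.4 kcal/mol for a barrier, 0.5 kcal/mol for a gap; for eight of ten gaps the move is 1.1 kcal/mol or less; where the gap is called in electronic energy, in 113 pairs, the order holds in free energy in 100, turns in 1 and is too close to call in 12; the count takes in this pair too.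

If a further pair of this class is in question, the gap in free energy is estimated as the gap in electronic energy, plus or minus 1.1 kcal/mol in eight cases of ten; against a gap's 0.5 kcal/mol, a barrier's own median move is 12.4 kcal/mol: twice as much or more; none of these numbers says how accurate the harmonic treatment is.

For this pair the gap's move is 0.5 kcal/mol: within the 1.1 kcal/mol that covers eight cases of ten; the order of the two holds, with the ethyl member the lower in electronic energy as in free energy.

How often such an estimate holds was counted on some computed cases of the class; for further cases it may hold less often.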